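The two reacting atoms in `CC(C)C[C-:3]([C:2](C)=[CH2:6])[N+:8](C)=[CH2:1]>>CC(C)C[C:3]1=[C:2](C)[CH2:6][CH2:1][N:8]1C` are unsubstituted methylene ends. C1 is double-bonded to N8, which also carries a methyl group, and C6 is double-bonded to C2, which also carries a methyl group. Between N8 and C2 stands C3, which bears the isobutyl group. C3 has the formal negative charge and N8 the formal positive one.

What has to change in the bonds? The new bond C1-C6 forms. N8-C1 drops to a single bond, C2-C6 drops to a single bond, and C3-C2 rises to a double bond. The product `CC1=C(CC(C)C)N(C)CC1` has a five-membered ring and carries no formal charges.

As drawn, from left to right, this step is a 1,5-electrocyclisation of a C-vinyl azomethine ylide.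

How high is the climb to the saddle point on this path? Unless the sentence names something else, read every energy as electronic energy at ωB97M-V/def2-TZVP on geometries from B3LYP-D3(BJ)/def2-SVP in the gas phase and every barrier as measured from the reactant at its lowest located minimum. Closing C1-C6 costs a barrier of 8.3 kcal/mol at ωB97M-V/def2-TZVP//B3LYP-D3(BJ)/def2-SVP in the gas phase, in electronic energy, above the reactant at its lowest located minimum.

Does that figure stay put when other levels are applied to the same structures? One set of structures, the saddle point and the minima on both sides as optimised at B3LYP-D3(BJ)/def2-SVP, gives a barrier in electronic energy above the reactant at its lowest located minimum in the gas phase of 9.1 kcal/mol at B3LYP-D3(BJ)/def2-SVP, 9.4 kcal/mol at B3LYP-D3(BJ)/def2-TZVP, 9.0 kcal/mol at ωB97X-D/6-311+G(d,p), 9.2 kcal/mol at ωB97X-D/def2-TZVP and 8.3 kcal/mol at ωB97M-V/def2-TZVP.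

How far does each of three of these levels stand from the value of the level that made the geometries? Does a wider basis on the same functional move the saddle point? Set against B3LYP-D3(BJ)/def2-SVP, B3LYP-D3(BJ)/def2-TZVP//B3LYP-D3(BJ)/def2-SVP moves the barrier, counted from the reactant at its lowest located minimum, by 0.3 kcal/mol: the two values count as about the same; both barriers are in electronic energy in the gas phase.

And a change of functional together with a change of basis? Set against B3LYP-D3(BJ)/def2-SVP, ωB97X-D/def2-TZVP//B3LYP-D3(BJ)/def2-SVP moves the barrier, counted from the reactant at its lowest located minimum, by 0.1 kcal/mol: the two values count as about the same; both barriers are in electronic energy in the gas phase.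

What of the same functional with the remaining basis? Set against B3LYP-D3(BJ)/def2-SVP, ωB97X-D/6-311+G(d,p)//B3LYP-D3(BJ)/def2-SVP moves the barrier, counted from the reactant at its lowest located minimum, by 0.1 kcal/mol: the two values count as about the same; both barriers are in electronic energy in the gas phase.

One question about the barrier remains: what does a surrounding continuum do to it? Two solvents come into play, each in two models. For the one solvent, going from the gas phase to a conductor-like polarizable continuum model of acetonitrile at B3LYP-D3(BJ)/def2-SVP, in electronic energy, lowers the barrier, counted from the reactant at its lowest located minimum, by 1.2 kcal/mol. In its second model, going from the gas phase to the SMD (solvation model based on density) continuum model of acetonitrile at B3LYP-D3(BJ)/def2-SVP, in electronic energy, lowers the barrier, counted from the reactant at its lowest located minimum, by 1.8 kcal/mol.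

The other solvent comes next. Going from the gas phase to a conductor-like polarizable continuum model of toluene at B3LYP-D3(BJ)/def2-SVP, in electronic energy, moves the barrier, counted from the reactant at its lowest located minimum, by 0.6 kcal/mol: the two values count as about the same. Its second model completes the pair: going from the gas phase to the SMD (solvation model based on density) continuum model of toluene at B3LYP-D3(BJ)/def2-SVP, in electronic energy, moves the barrier, counted from the reactant at its lowest located minimum, by 0.9 kcal/mol: the two values count as about the same.

Where does the step lead, once the ring has closed? The ring closure shows a -48.5 kcal/mol reaction energy at B3LYP-D3(BJ)/def2-SVP in the gas phase, in electronic energy, between the minima at the two ends of the path. It also shows a -54.1 kcal/mol reaction energy at ωB97M-V/def2-TZVP//B3LYP-D3(BJ)/def2-SVP in the gas phase, in electronic energy, between the minima at the two ends of the path.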